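Student: This step moves two hydrogens between two molecules, and I have its barrier from two kinds of calculation: how far apart do they lie, does this step go with its class, and what do I allow for on a next step of the class?

Tutor: Start with the groups on the reacting atoms in the step as drawn: `C[CH:9]=[CH2:8].N[CH:4](O)[CH:1](N)O>>N/[C:4](O)=[C:1](\N)O.C[CH2:9][CH3:8]`. Its class: steps of two public data sets, computed anew, in which bonds between the same elements form, break and change their order in the same pattern.

The molecule `N[CH:4](O)[CH:1](N)O` is a chain of two carbons, C1 and C4, joined by a single bond. Each of these carbons bears an amino group, a hydroxyl group and one hydrogen: H1 on C1 and H4 on C4. No other hydrogen in this molecule stands on carbon. The nitrogen and oxygen atoms sit directly on the reacting carbons, and none of their bonds changes.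

The partner `[CH2:8]=[CH:9]C` is propene. C8 is its methylene end, C9 carries one hydrogen and a methyl group, and a double bond joins C8 and C9.

Now the changes. The H1-C1 bond breaks and C9-H1 forms. The H4-C4 bond breaks and C8-H4 forms. Two bonds break and two form, and every one of them is a bond to hydrogen. C1-C4 rises to a double bond, and C9-C8 drops to a single bond. At the saddle point the reacting atoms form a ring of six atoms: C1, C4, H4, C8, C9 and H1.

One product is propane, with a new hydrogen on each of C8 and C9. The other has a new double bond between C1 and C4, and each of these carbons now bears an amino group and a hydroxyl group.

Both barriers are electronic energies in the gas phase, counted from the separated molecules, on geometries from B3LYP-D3(BJ)/def2-SVP. -0.5 kcal/mol: by so much this step's barrier moves from M06-2X/def2-TZVP, 59.2 kcal/mol, to ωB97M-V/def2-TZVP, 58.7 kcal/mol. Among the 71 steps of its class computed alike the median move is +0.4 kcal/mol; between -0.2 kcal/mol and +1.1 kcal/mol lie eight of ten: this step lies under the lower end of that span. A small median move, +0.4 kcal/mol: what counts on a next step of this class computed alike is the allowance, 0.7 kcal/mol around the barrier at M06-2X/def2-TZVP with the median added: it held in eight of ten or more of these steps. For this step the sum is 59.6 kcal/mol and the barrier at ωB97M-V/def2-TZVP 58.7 kcal/mol: 0.9 kcal/mol apart, outside the allowance; without the median added the miss is 0.5 kcal/mol; this step is itself among the 71 steps counted.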